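What is the barrier of the step below, and how far does that number differ from level to level?

The step as drawn is `CO[C:8]([CH:3]=[CH2:9])=[CH2:1].C/[CH:2]=[CH:5]/C=O>>CO[C:8]1=[CH:3][CH2:9][C@@H:2](C)[C@H:5](C=O)[CH2:1]1`. In `[CH2:9]=[CH:3][C:8](=[CH2:1])OC` a methoxy group stands on C8, which is doubly bonded to the methylene end C1 and singly bonded to C3, and C3 is doubly bonded to the methylene end C9. In `C/[CH:2]=[CH:5]/C=O` a methyl group stands on C2 and a formyl group on C5, the two carbons of the double bond C2-C5. Two bonds form, C9-C2 and C1-C5, and a ring of six carbons closes in `CO[C:8]1=[CH:3][CH2:9][C@@H:2](C)[C@H:5](C=O)[CH2:1]1`. In that ring C3-C8 rises to a double bond, while C9-C3, C8-C1 and C2-C5 each drop to a single bond. As drawn, from left to right, this step is a Diels-Alder reaction.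

The saddle point and the minima on both sides were optimised at B3LYP-D3(BJ)/def2-SVP, and every other level here is a single point on those structures. At the saddle point the reacting atoms form a ring of six atoms, and the transition state is exo. How high does this saddle point lie, and what is the reaction energy? What does each further level give for these two quantities?

Here the level is B3LYP-D3(BJ)/def2-SVP in the gas phase, energies are told in electronic energy and a barrier is measured from the separated molecules, save where something else is named. The calculation gives a 15.0 kcal/mol barrier in electronic energy above the separated molecules at B3LYP-D3(BJ)/def2-SVP in the gas phase. For the whole step, the optimised minima yield a reaction energy that comes to -41.4 kcal/mol in electronic energy between the separate, relaxed molecules of the two sides at B3LYP-D3(BJ)/def2-SVP in the gas phase.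

Take the change of basis set alone. The single point on the saddle point yields a 19.3 kcal/mol barrier in electronic energy above the separated molecules at B3LYP-D3(BJ)/def2-TZVP//B3LYP-D3(BJ)/def2-SVP in the gas phase. The minima on both sides then come with a reaction energy that comes to -32.9 kcal/mol in electronic energy between the separate, relaxed molecules of the two sides at B3LYP-D3(BJ)/def2-TZVP//B3LYP-D3(BJ)/def2-SVP in the gas phase. With B3LYP-D3(BJ)/def2-SVP as the reference, B3LYP-D3(BJ)/def2-TZVP//B3LYP-D3(BJ)/def2-SVP gives a barrier, counted from the separated molecules, that is 4.3 kcal/mol higher, in electronic energy in the gas phase.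

Now a second functional, taken through three basis sets. The series opens with a 17.3 kcal/mol barrier in electronic energy above the separated molecules at M06-2X/6-31G(d)//B3LYP-D3(BJ)/def2-SVP in the gas phase. Beside it stands a reaction energy that comes to -47.7 kcal/mol in electronic energy between the separate, relaxed molecules of the two sides at M06-2X/6-31G(d)//B3LYP-D3(BJ)/def2-SVP in the gas phase. With B3LYP-D3(BJ)/def2-SVP as the reference, M06-2X/6-31G(d)//B3LYP-D3(BJ)/def2-SVP gives a barrier, counted from the separated molecules, that is 2.3 kcal/mol higher, in electronic energy in the gas phase.

The next basis set brings a 19.6 kcal/mol barrier in electronic energy above the separated molecules at M06-2X/6-311+G(d,p)//B3LYP-D3(BJ)/def2-SVP in the gas phase. For the step as a whole there is a reaction energy that comes to -42.7 kcal/mol in electronic energy between the separate, relaxed molecules of the two sides at M06-2X/6-311+G(d,p)//B3LYP-D3(BJ)/def2-SVP in the gas phase. With B3LYP-D3(BJ)/def2-SVP as the reference, M06-2X/6-311+G(d,p)//B3LYP-D3(BJ)/def2-SVP gives a barrier, counted from the separated molecules, that is 4.6 kcal/mol higher, in electronic energy in the gas phase.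

The third basis set of this series returns a 21.3 kcal/mol barrier in electronic energy above the separated molecules at M06-2X/def2-TZVP//B3LYP-D3(BJ)/def2-SVP in the gas phase. Its counterpart for the whole step is a reaction energy that comes to -40.5 kcal/mol in electronic energy between the separate, relaxed molecules of the two sides at M06-2X/def2-TZVP//B3LYP-D3(BJ)/def2-SVP in the gas phase. With B3LYP-D3(BJ)/def2-SVP as the reference, M06-2X/def2-TZVP//B3LYP-D3(BJ)/def2-SVP gives a barrier, counted from the separated molecules, that is 6.3 kcal/mol higher, in electronic energy in the gas phase.

One further functional remains. The saddle point carries a 21.1 kcal/mol barrier in electronic energy above the separated molecules at ωB97X-D/6-311+G(d,p)//B3LYP-D3(BJ)/def2-SVP in the gas phase. The two sides of the reaction are then separated by a reaction energy that comes to -43.4 kcal/mol in electronic energy between the separate, relaxed molecules of the two sides at ωB97X-D/6-311+G(d,p)//B3LYP-D3(BJ)/def2-SVP in the gas phase. With B3LYP-D3(BJ)/def2-SVP as the reference, ωB97X-D/6-311+G(d,p)//B3LYP-D3(BJ)/def2-SVP gives a barrier, counted from the separated molecules, that is 6.1 kcal/mol higher, in electronic energy in the gas phase.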